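Bonds to make and break in `CC[C:5]#[N+:1][O-:4].COC(=O)[C:3](Br)=[CH2:2]>>CC[C:5]1=[N:1][O:4][CH2:2][C@:3]1(Br)C(=O)OC`: C5-C3 and O4-C2 form, and nothing drawn breaks outright. That makes two new bonds in the same step. C3-C2 drops to a single bond. C5-N1 drops to a double bond, starting from the triple bond of the nitrile oxide. N1-O4 is drawn as a single bond on both sides, so the drawing tells me nothing about it beyond the formal charges. The formal charges as drawn: in `CC[C:5]#[N+:1][O-:4]` N1 carries a plus and O4 a minus, and in `CCC1=NOC[C@]1(Br)C(=O)OC` neither carries any.

Now the partners, atom by atom. In `CC[C:5]#[N+:1][O-:4]` the ethyl group sits on C5, and the chain runs on to N1, then O4, an unbranched run of three atoms with O4 at its end. In `[CH2:2]=[C:3](Br)C(=O)OC` C2 is a methylene end, and C3 carries the bromine and the ester group, with no hydrogen on it.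

Join them as drawn. C5 bonds to C3, the carbon with the bromine and the ester group. O4 bonds to C2, the methylene carbon. So the two ends of the three-atom run meet the two alkene carbons, and the drawing fixes the orientation: oxygen on the methylene, carbon on the substituted carbon.

Count the ring in `CC[C:5]1=[N:1][O:4][CH2:2][C@:3]1(Br)C(=O)OC`: C5, N1, O4, C2, C3, five atoms, with C5-N1 as its one double bond. O4 now stands between N1 and C2 and is no longer a terminal atom. C5 has three neighbours: the ethyl carbon, N1 and C3. C3 has four: C5, C2, the bromine and the ester carbon, and it is drawn as a stereocentre. C2 keeps its two hydrogens. The ethyl group, the bromine and the ester group take part in no bond change.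

At the saddle point the reacting atoms form a ring of five atoms, and the ester carbonyl group is s-cis to the reacting C3-C2 double bond.

Energies are electronic, at B3LYP-D3(BJ)/def2-SVP; the barrier is counted from the complex of the two partners; each number in a solvent rests on single points at the gas-phase geometries and is set against the gas phase; 0.5 kcal/mol or less counts as about the same. The calculation gives this step a barrier of 14.8 kcal/mol in the gas phase. In acetonitrile the conductor-like model raises the barrier by 0.6 kcal/mol and SMD raises it by 0.4 kcal/mol: the second counts as about the same as in the gas phase. In toluene the conductor-like model raises the barrier by 0.3 kcal/mol and SMD raises it by 0.5 kcal/mol: both count as about the same as in the gas phase. Between the two solvents in the conductor-like model the barrier differs by 0.3 kcal/mol, which counts as about the same. By charge is meant the IAO charge. The labelled atoms are, as drawn, the C5, N1, O4 run of the nitrile oxide and the C3, C2 pair of the alkene, and the bonds that change at them are C5-C3, O4-C2, C5-N1, C3-C2 and N1-O4, the last drawn single on both sides but changing in its computed bond order. Signs aside, the labelled atoms bear 0.13 e less charge at the transition state than at the reactant end of the path. Take 100 steps computed alike whose labelled atoms bear over 0.10 e less charge, signs aside, at the transition state: acetonitrile in the conductor-like model lowers the barrier in 31 of them, leaves it about the same in 38 and raises it in 31; this step is among the 31 with the higher barrier; in SMD acetonitrile leaves this step's barrier about the same.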